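The forecaster thought first of a vinyl carbon handed from one nitrogen to the other. It reasoned that a urea-like chain would fall apart into two molecules as that hand-over took place.

What do the drawn structures say? The reactant is `C=[CH:3][NH:5][C:2](=O)[NH:4]O`. The products are `C=[CH:3][NH:4]O` and `O=[C:2]=[NH:5]`. Between these pictures N4-C3 forms, N5-C3 breaks and N4-C2 breaks. The four reacting atoms N4, C2, N5 and C3 make a ring of four at the saddle point.

How high would such a barrier be? The forecaster reasoned that orbitals on N4 and C3 would overlap poorly across so small a ring. It thought that the lone pair on N4 would be tied up with the carbonyl group, and that this would weaken its reach toward C3. The forecaster judged that C3 would offer no electrophilic pull, so that the new bond would have to be paid for by the emerging isocyanate. The hydroxyl group on N4 was expected to give no help. The forecaster concluded that the barrier should be very high.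

Where would the transition state lie? The forecaster assumed that the product pair would be the less stable side by a moderate amount. It reasoned that this would leave the transition state central. Both breaking bonds were expected to be stretched beyond their normal lengths, and the forecaster guessed that N4-C2 would be the slightly longer of the two.

What does the geometry of the saddle point look like? The calculation gives N4-C3 at 1.73 Å and N5-C3 at 1.81 Å and N4-C2 at 1.53 Å at the transition state. Of the two bonds to the vinyl carbon, N4-C3 at the transition state, 1.73 Å, is shorter than N5-C3, 1.81 Å. Of the two breaking bonds, N4-C2 at the transition state, 1.53 Å, is shorter than N5-C3, 1.81 Å.

How far has each bond changed? A word on the measure: the bond orders are of Wiberg's kind, in the IAO basis and the charges are IAO charges, at B3LYP-D3(BJ)/def2-SVP on the data set's geometries. The calculation gives an N4-C3 bond order of 0.61 at the transition state and an N5-C3 bond order of 0.54. For the bond to the carbonyl carbon it gives an N4-C2 bond order of 0.79, and beside it stands an N5-C2 bond order of 1.43. In shares of the whole change, N4-C3 has made 54% of its change in bond order, and N5-C3 has made 52% of its change in bond order. For the third bond, N4-C2 has made 32% of its change in bond order. On the two bonds at the vinyl carbon: N4-C3 and N5-C3 are about equally far along at the transition state. On the two breaking bonds: N5-C3 is further along than N4-C2 at the transition state. As a mean, on average the three forming and breaking bonds stand at 46% of their change in bond order at the transition state, and the calculation gives a synchronicity of 0.85 at the transition state.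

Where does the charge sit in the ring? The calculation finds N5 with a charge of -0.43 e at the transition state and C2 with a charge of 0.46 e. On the other two ring atoms it finds C3 with a charge of 0.06 e and N4 with a charge of -0.04 e.

Now the energies, and with them a convention: barriers are counted from the reactant as the data set optimised it on its own; unless something else is named they are given in electronic energy, in the gas phase, at B3LYP-D3/TZVP. The energies are the RGD1 data set's own, at B3LYP-D3/TZVP; the set assigned the saddle point to this reaction with a trained classifier and reports no path followed from it at a DFT level; bond orders and charges are ours, at B3LYP-D3(BJ)/def2-SVP on the data set's geometries.

How high is the climb? The calculation gives a 68.9 kcal/mol barrier in electronic energy at B3LYP-D3/TZVP in the gas phase (above the reactant as the data set optimised it on its own). For the two sides it gives a reaction energy of 15.9 kcal/mol in electronic energy at B3LYP-D3/TZVP in the gas phase (between the molecules of the two sides, each as the data set optimised it on its own). For the back reaction it gives a reverse barrier of 52.9 kcal/mol in electronic energy at B3LYP-D3/TZVP in the gas phase (above the separate products, each as the data set optimised it on its own).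

What became of each guess? On the barrier: the blind forecast of 57.0 kcal/mol for the barrier in electronic energy at B3LYP-D3/TZVP in the gas phase (above the reactant as the data set optimised it on its own) came out 11.9 kcal/mol too low. On the place of the saddle point: the blind forecast that the transition state would be central holds: the transition state is central. On the bond from N5 to the vinyl carbon: the blind forecast of 1.90 Å for N5-C3 at the transition state came out 0.09 Å too long, which counts as a hit. On the bond from N4 to the carbonyl carbon: the forecast of 1.95 Å for N4-C2 came out 0.42 Å too long.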